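The question: for the step `C(CC)CC/C=C/c1[c:11]([O:10][CH2:3][CH:7]=[CH2:2])[cH:8][c:5]([c:9]2c1C[C@H](O2)O)CC=C(C)C>>[C:11]1(C(=C2C[C@@H](O)O[C:9]2=[C:5]([C@@H:8]1[CH2:2][CH:7]=[CH2:3])CC=C(C)C)/C=C/CCCCC)=[O:10]`, how high does the barrier lie, and how long are C2-C8 and C3-O10 in the transition structure?

The forecaster could see the structures, the bonds that change and what was asked; it could see no number of the calculation. The drawing shows the Claisen rearrangement of an allyl aryl ether. In the reactant C3 is bonded to O10, O10 is bonded to the ring carbon C11, and C8 next to C11 bears a hydrogen. In the product C2 is bonded to C8, C3 is the terminal alkene carbon of the allyl group, and O10 is a carbonyl oxygen on C11. So C2-C8 forms and C3-O10 breaks.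

The forecaster reasoned that C2 would attack C8 while C3-O10 would break in one concerted pericyclic shift. It argued that the step should pay for the loss of the benzene ring. The new carbonyl group and the swap of a carbon-oxygen bond for a carbon-carbon one should repay only part of that cost. The forecaster expected the substituents to change the barrier only a little. The forecaster judged that the barrier should lie close to that of the parent aryl allyl ether. The forecaster pictured a dissociative transition state, with the carbon-oxygen bond stretched and the new carbon-carbon bond long. It reasoned that the ring should resist the change, so the forming bond should remain longer than the breaking one.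

Both energies and geometries are those of OrbMol v2, which is a neural network potential. In what follows, counting starts at the starting minimum, with gas-phase electronic energy, unless said otherwise. The overall step comes with a 2.9 kcal/mol reaction energy, between the two end minima. This step has a barrier of 34.9 kcal/mol. The blind guess of 36.0 kcal/mol for the barrier was 1.1 kcal/mol too high. The barrier belongs to one initial conformer.

Next comes the transition state. The Wiberg bond orders are those of GFN2-xTB. For the two bonds drawn as forming and breaking, the computation finds C2-C8 with a bond order of 0.34 in the transition structure and C3-O10 with a bond order of 0.36. Within the ring stand C11-C8 with a bond order of 1.21, C8-C5 with a bond order of 1.24 and C5-C9 with a bond order of 1.48. The allyl fragment shows C7-C3 with a bond order of 1.45 and C2-C7 with a bond order of 1.47. The link from the ring to the oxygen appears as O10-C11 with a bond order of 1.41.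

Now the lengths. The product shows C2-C8 measuring 1.56 Å at the path's end, and the transition state shows a C2-C8 length of 2.16 Å at the saddle. The forecast of 2.30 Å for C2-C8 came out 0.14 Å too long. For the bond that breaks, the reactant has a C3-O10 separation of 1.43 Å at the start of the path, and the transition state has C3-O10 measuring 2.02 Å at the transition state. The forecast of 2.10 Å for C3-O10 ended up 0.08 Å too long. The potential was built to copy ωB97M-V/def2-TZVPD. To match DFT on similar steps, the energy of the saddle point was lowered by three tenths of a kcal/mol.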